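What does "the barrier" mean for this sulfur ring opening, and how high is it?

Let us start with the drawing, before any energy. The reactant `C[C:8]1(C)[S:6][CH:2]=[CH:3][CH:5]=[C:4]1[N+](=O)[O-]` is a six-membered ring with one sulfur atom in it. C8 carries two methyl groups and is bonded to S6 on one side and to C4 on the other. C4 carries the nitro group, and its ring double bond goes to C5. S6 has C2 as its other ring neighbour, and C2 is doubly bonded to C3. Drawn in full, the step is `C[C:8]1(C)[S:6][CH:2]=[CH:3][CH:5]=[C:4]1[N+](=O)[O-]>>C[C:8](C)=[C:4]([N+](=O)[O-])/[CH:5]=[CH:3]\[CH:2]=[S:6]`.

The step drawn here, read from left to right, is a six-electron ring opening of a 2H-thiopyran, in which the bond from sulfur to the saturated ring carbon breaks, to an open-chain thiocarbonyl compound with a cis middle double bond.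

Follow the labels and you can read the changes yourself. S6-C8 breaks. C8-C4 rises to a double bond, and S6-C2 rises to a double bond. C5-C3 also rises to a double bond, while C4-C5 and C3-C2 each drop to a single bond. The methyl groups stay on C8 and the nitro group stays on C4 in the open chain.

Before any calculation, what would a chemist guess from these structures alone? The forecaster reasoned that the new carbon-sulfur double bond would be a poor pi bond. It argued that weak overlap between sulfur and carbon would make the opening cost energy. The forecaster thought that the two methyl groups and the nitro conjugation would offset only part of that cost. For the climb, one would expect the forming thiocarbonyl group and the breaking carbon-sulfur bond to push the barrier up. The forecaster judged that the cyclic transition state would keep it accessible.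

Now the meaning of the word. One saddle point can be quoted as several numbers, all of them correct. We fix first what we count. What follows is electronic energy at ωB97M-V/def2-TZVP on geometries from B3LYP-D3(BJ)/def2-SVP in the gas phase, with each barrier counted from the reactant at its lowest located minimum, wherever nothing else is named. The climb to the saddle point comes out as a 30.6 kcal/mol barrier above the reactant at its lowest located minimum, in electronic energy at ωB97M-V/def2-TZVP//B3LYP-D3(BJ)/def2-SVP in the gas phase. As for the height, the blind forecast of 27.0 kcal/mol for the barrier in electronic energy above the reactant at its lowest located minimum at ωB97M-V/def2-TZVP//B3LYP-D3(BJ)/def2-SVP in the gas phase came out 3.6 kcal/mol too low.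

Now keep the structures and change only the method behind the energy. Level after level on the same structures (the saddle point and the minima on both sides, from B3LYP-D3(BJ)/def2-SVP), the barrier in electronic energy above the reactant at its lowest located minimum in the gas phase reads 23.5 kcal/mol at B3LYP-D3(BJ)/def2-SVP, 28.8 kcal/mol at M06-2X/6-311+G(d,p), 29.1 kcal/mol at M06-2X/6-31G(d), 28.8 kcal/mol at ωB97X-D/def2-SVP and 30.6 kcal/mol at ωB97M-V/def2-TZVP. Each of these can be set against the level that produced the geometries. Set against B3LYP-D3(BJ)/def2-SVP, M06-2X/6-311+G(d,p)//B3LYP-D3(BJ)/def2-SVP raises the barrier, counted from the reactant at its lowest located minimum, by 5.3 kcal/mol; both barriers are in electronic energy in the gas phase. Next, set against B3LYP-D3(BJ)/def2-SVP, M06-2X/6-31G(d)//B3LYP-D3(BJ)/def2-SVP raises the barrier, counted from the reactant at its lowest located minimum, by 5.6 kcal/mol; both barriers are in electronic energy in the gas phase. Then, set against B3LYP-D3(BJ)/def2-SVP, ωB97X-D/def2-SVP//B3LYP-D3(BJ)/def2-SVP raises the barrier, counted from the reactant at its lowest located minimum, by 5.3 kcal/mol; both barriers are in electronic energy in the gas phase.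

The medium can be varied too. Take the polar solvent first: the barrier, counted from the reactant at its lowest located minimum, moves by 0.9 kcal/mol on the way from the gas phase into a conductor-like polarizable continuum model of acetonitrile, at B3LYP-D3(BJ)/def2-SVP, in electronic energy: the two values count as about the same. Alongside it, the barrier, counted from the reactant at its lowest located minimum, falls by 1.2 kcal/mol on the way from the gas phase into the SMD (solvation model based on density) continuum model of acetonitrile, at B3LYP-D3(BJ)/def2-SVP, in electronic energy. Moving to the other solvent, the barrier, counted from the reactant at its lowest located minimum, moves by 0.5 kcal/mol on the way from the gas phase into a conductor-like polarizable continuum model of toluene, at B3LYP-D3(BJ)/def2-SVP, in electronic energy: the two values count as about the same. And beside that, the barrier, counted from the reactant at its lowest located minimum, moves by 0.8 kcal/mol on the way from the gas phase into the SMD (solvation model based on density) continuum model of toluene, at B3LYP-D3(BJ)/def2-SVP, in electronic energy: the two values count as about the same.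

That leaves the place where the step leads. The opening carries a reaction energy that comes to 20.9 kcal/mol between the minima at the two ends of the path, in electronic energy at B3LYP-D3(BJ)/def2-SVP in the gas phase. The same step shows a reaction energy that comes to 25.1 kcal/mol between the minima at the two ends of the path, in electronic energy at ωB97M-V/def2-TZVP//B3LYP-D3(BJ)/def2-SVP in the gas phase. The two species give a reaction energy that comes to 25.1 kcal/mol between the reactant and the product, each at its lowest located minimum, in electronic energy at ωB97M-V/def2-TZVP//B3LYP-D3(BJ)/def2-SVP in the gas phase. The blind forecast of 10.0 kcal/mol for the reaction energy in electronic energy between the reactant and the product, each at its lowest located minimum at ωB97M-V/def2-TZVP//B3LYP-D3(BJ)/def2-SVP in the gas phase came out 15.1 kcal/mol too low.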